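Let us start with what is drawn on the board. The reactant is `C=CCOC(=C)C1CCC1`, or with labels on the reacting atoms `C1CC([C:5]([O:3][CH2:8][CH:2]=[CH2:4])=[CH2:9])C1`. O3 is the ether oxygen. On one side it carries the allyl group, made of the methylene C8, then C2, then the terminal methylene C4. On the other side it is bonded to C5, which is doubly bonded to the terminal methylene C9 and also bears a cyclobutyl ring, a ring of four carbons that takes no part in the bond changes. The allyl carbons carry only hydrogens.

The product is `[CH2:8]=[CH:2][CH2:4][CH2:9][C:5](=[O:3])C1CCC1`. Reading one drawing against the other: C9-C4 forms and O3-C8 breaks. C5-O3 rises to a double bond, and so does C8-C2. C9-C5 drops to a single bond, and so does C2-C4. At the transition state the reacting atoms form a ring of six atoms, in the chair shape.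

What would one expect from the structures alone? The forecaster pictured a cyclic shift of six electrons and expected it to run in one stage, with no intermediate. The forecaster judged the cyclobutyl group to be a plain alkyl group with no strong polarizing effect, so it expected a barrier close to that of the unsubstituted allyl vinyl ether. The forecaster reasoned that the oxygen readily accepts developing negative character, and it therefore expected the breaking of O3-C8 to run ahead of the making of C9-C4. The forecaster thought the reaction strongly exothermic, since a carbonyl double bond would replace a carbon-carbon double bond, and from that it expected an early transition state.

Now we walk the path from the reactant end. Two conventions before any number: what follows is electronic energy at B3LYP-D3(BJ)/def2-SVP in the gas phase wherever nothing else is named, with each barrier counted from the minimum at the reactant end of the path. Also, the bond orders are of Wiberg's kind, in the IAO basis.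

We look at the two bonds that are made and broken, on the way up: at 24% of the stretch of the path in which the bonds change the electronic energy at B3LYP-D3(BJ)/def2-SVP in the gas phase is 23.1 kcal/mol above the minimum at the reactant end of the path, with C9-C4 at 2.49 Å (bond order 0.14), O3-C8 at 1.69 Å (0.71).

Where is the top? In the calculation, the transition state lies at 41% of the stretch of the path in which the bonds change. Its height appears as a barrier in electronic energy above the minimum at the reactant end of the path at B3LYP-D3(BJ)/def2-SVP in the gas phase that comes to 27.2 kcal/mol. On the same geometry, the second method yields a barrier in electronic energy above the minimum at the reactant end of the path at ωB97M-V/def2-TZVP//B3LYP-D3(BJ)/def2-SVP in the gas phase that comes to 31.7 kcal/mol. As to that height, the blind forecast of 29.0 kcal/mol for the barrier in electronic energy above the minimum at the reactant end of the path at B3LYP-D3(BJ)/def2-SVP in the gas phase came out 1.8 kcal/mol too high, which counts as a hit.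

How do the two bonds compare at the top? There, at the transition state, C9-C4 is less advanced than O3-C8. Along the whole stretch, O3-C8 is half changed at 40% of the stretch of the path in which the bonds change, and C9-C4 is half changed at 54% of that stretch. Concerning the sequence, the blind forecast that O3-C8 would change before C9-C4 along the path has the numbers leaning for it: they put O3-C8 ahead, though not by enough on every measure for a firm call.

The forecast that the transition state would be early does not hold: judged by how far the bond changes have come, the transition state is central.

Beyond the top we ask the same of the same two bonds: at 76% of the stretch of the path in which the bonds change the electronic energy at B3LYP-D3(BJ)/def2-SVP in the gas phase is 11.7 kcal/mol above the minimum at the reactant end of the path, with C9-C4 at 1.93 Å (bond order 0.76), O3-C8 at 2.23 Å (0.11).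

On the number of stages, the blind forecast that the path would run in one stage holds: the path runs in one stage.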